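A: Take the bonds to be made and broken in this step: `CCNC(=O)N(C[CH:6]=[CH2:2])c1ncc(C(=O)Nc2cccc(Cl)c2)c(-c2ccccc2)[c:4]1>>CCNC(=O)N1C[C@@H:6]([CH2:2])[c:4]2c1ncc(C(=O)Nc1cccc(Cl)c1)c2-c1ccccc1`. C6-C4 forms. C2-C6 drops to a single bond. The drawn structures show no bond that breaks.

B: What sits on the reacting atoms?

A: In the reactant, C4 carries the unpaired electron. It lies in the pyridine ring, between the carbon bearing the phenyl group and the carbon bearing the urea nitrogen. C6 is the inner alkene carbon of the allyl group, and C2 is its terminal methylene carbon.

B: And in the product?

A: C6 is a ring carbon and a stereocentre, and the unpaired electron sits on C2.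

The drawing shows an attack of an aryl radical on an allyl group that closes a five-membered ring.

B: Then two questions. How close are C6 and C4 at the transition state, and how far has C2-C6 stretched there?

A: The computation yields a C6-C4 length of 2.40 Å in the transition state and C2-C6 at 1.34 Å at the saddle point.

B: And on either side of it?

A: Beside these stands C2-C6 at 1.32 Å at the reactant end of the path. Then come C2-C6 at 1.49 Å at the end of the path and C6-C4 at 1.52 Å in the path's last minimum.

B: Now the energies. How large is the barrier, and where does the step finish?

A: For the energies, the zero is the minimum at the start of the path, in gas-phase free energy (298 K and 1 atm, Grimme's treatment of low modes). OrbMol v2 (a neural network potential) provided geometries and energies. The step has a 1.3 kcal/mol barrier. It closes with a reaction energy of -34.4 kcal/mol, from the first minimum to the last. One starting conformer stands behind the barrier. The potential imitates ωB97M-V/def2-TZVPD.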